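`C[C:8](N)=[O:4].N[N:5](N)[CH3:1]`

The ring to keep in view has four atoms at the saddle point, C1, O4, C8 and N5, in this step: `C[C:8](N)=[O:4].N[N:5](N)[CH3:1]>>C[C:8](N)([O:4][CH3:1])[N:5](N)N`. A class here gathers steps in which the same bonds change; in this step a carbon-nitrogen bond forms, a carbon-oxygen bond forms, a carbon-nitrogen bond breaks and a carbon-oxygen double bond becomes a single bond; its fellow members are steps that start from two molecules, from a public data set, recomputed here. In the steps of one class the same bonds change and the same ones share an atom; the members have at most 10 non-hydrogen atoms.

The first molecule is acetamide, `C[C:8](N)=[O:4]`: its carbonyl carbon C8 carries a methyl group and an amino group and is double-bonded to O4. The second molecule, `[CH3:1][N:5](N)N`, is a chain of three nitrogens with N5 in the middle; N5 carries an amino group on either side and the methyl carbon C1. Neither molecule carries a formal charge as drawn. N5-C8 forms, joining the middle nitrogen of the chain to the carbonyl carbon. C1-O4 forms, which places the methyl carbon on the carbonyl oxygen. C1-N5 breaks, and the chain has lost its methyl group. C8-O4 drops to a single bond. These four bonds are the four sides of the ring at the saddle point, each ring atom belonging to two of them. New in the product, `[CH3:1][O:4][C:8](C)(N)[N:5](N)N`: C8 bears four different groups, the methyl, the amino, the methoxy oxygen O4 and N5; O4 bears C8 and C1; N5 bears C8 and its two amino groups.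

One level throughout, B3LYP-D3(BJ)/def2-SVP, geometries and harmonic frequencies included; 298.15 K, ideal gases at 1 atm each; in this class two molecules meet at the saddle point; each barrier is taken from the separated molecules. The Gibbs free energy of activation is the electronic barrier plus the changes in zero-point energy and thermal enthalpy, plus the entropy term, which is minus the temperature times the change in entropy. In free energy the barrier of this step reads 86.7 kcal/mol, in electronic energy 72.4 kcal/mol: they differ by the correction, +14.3 kcal/mol. Two molecules become one unit at the saddle point, so free motion turns into vibration: the entropy term alone comes to +14.6 kcal/mol. In the 120 steps counted for this class the median correction is +14.0 kcal/mol, four in five from +11.8 kcal/mol to +15.4 kcal/mol; this step's correction lies inside that range. Adding 14.0 kcal/mol to the electronic barrier of each of these steps gave the one in free energy to within 2.2 kcal/mol in at least four cases in five: the margin to keep. For this step the sum is 86.4 kcal/mol, the computed barrier 86.7 kcal/mol: a gap of 0.3 kcal/mol, inside the margin.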